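`O=[C:5]1[CH2:1]/[C:6](=C\Cc2ccccc2)[O:3]1>>O=[C:5]=[O:3].C(Cc1ccccc1)=[C:6]=[CH2:1]`

`O=[C:5]1[CH2:1]/[C:6](=C\OC(F)(F)F)[O:3]1>>O=[C:5]=[O:3].FC(F)(F)OC=[C:6]=[CH2:1]`

Read from left to right, both reactions drawn here are of one class: each is a loss of carbon dioxide from a 4-alkylidene beta-lactone to an allene.

One group is swapped between the two structures: the benzyl member carries a benzyl group at the spot where the trifluoromethoxy member carries a trifluoromethoxy group, and the rest of the molecule is the same. Each molecule is a four-membered lactone ring made of C5, C1, C6 and O3. C5 is the carbonyl carbon, C1 is a ring methylene, and O3 is the ring oxygen that links C5 to C6. C6 also has a double bond out of the ring to an unlabelled carbon bearing one hydrogen, and that carbon holds the changed group. The group therefore sits one carbon away from C6, an atom that has a bond broken. In both members, C1-C5 breaks and O3-C6 breaks, and the ring falls into two fragments. C1-C6 rises to a double bond, and C5-O3 rises to a double bond. C5 leaves as carbon dioxide, carrying O3 and its carbonyl oxygen. C1, C6 and the unlabelled carbon remain as the allene, with C6 in the middle, C1 as the methylene end and the changed group on the other end.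

At 1.0 kcal/mol or less a gap counts as too close to call; every barrier below is an electronic energy in the gas phase; both members' barriers are counted from the reactant at its lowest located minimum; each structure is the one optimised at B3LYP-D3(BJ)/def2-SVP, whatever the level of its energy.

At M06-2X/def2-TZVP one finds a barrier of 52.0 kcal/mol for the benzyl member and of 57.1 kcal/mol for the trifluoromethoxy member, a gap of 5.1 kcal/mol with the benzyl member as the lower.

The benzyl member comes to a barrier of 50.8 kcal/mol at ωB97M-V/def2-TZVP, the trifluoromethoxy member to one of 56.0 kcal/mol; between the two lies a gap of 5.2 kcal/mol, the benzyl member being the lower.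

Between M06-2X/def2-TZVP and ωB97M-V/def2-TZVP the two barriers move by -1.2 kcal/mol (the benzyl member) and -1.1 kcal/mol (the trifluoromethoxy member); taken as the trifluoromethoxy member's barrier less the benzyl member's, the gap is +5.1 kcal/mol at M06-2X/def2-TZVP and +5.2 kcal/mol at ωB97M-V/def2-TZVP, a move of 0.1 kcal/mol.

Across 48 counted pairs of 48 reactions in this class, by size, the median move is 1.0 kcal/mol for a barrier and 0.2 kcal/mol for a gap, and eight gaps of ten move by 0.3 kcal/mol or less; of the 36 pairs whose gap is called at M06-2X/def2-TZVP, the order is kept at ωB97M-V/def2-TZVP by 34, turned round by none and too close to call for 2; this pair is among those counted.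

Turning to a further pair of the class, what the gap is at M06-2X/def2-TZVP serves as the estimate at ωB97M-V/def2-TZVP, and 0.3 kcal/mol is what eight of ten keep within; against a gap's 0.2 kcal/mol, a barrier's own median move is 1.0 kcal/mol: twice as much or more; how true either level is lies outside these numbers.

Worked on this pair: a move of 0.1 kcal/mol, within the 0.3 kcal/mol that eight of ten keep; the pair's order holds: the benzyl member has the lower barrier at M06-2X/def2-TZVP and at ωB97M-V/def2-TZVP.

How often such an estimate holds was counted on some computed cases of the class; for further cases it may hold less often.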